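The bonds at stake are four, read from `CC(=O)O[C@@H:5]1[CH2:2][CH:1]=[N:3]1>>CC(=O)O/[CH:5]=[N:3]\[CH:1]=[CH2:2]`: C2-C5 breaks, C2-C1 rises to a double bond, N3-C5 rises to a double bond, and C1-N3 drops to a single bond. The step drawn here, read from left to right, is a four-electron ring opening of a 1-azetine. The drawn reactant holds a four-membered ring. The acetoxy group stands on C5, the ring carbon bonded to both C2 and N3. Opening the ring takes the molecule over a saddle point, and the questions are plain. How high is that saddle point? Which kind of energy is meant when a barrier is named, and how far does the number move from one kind to the next? From which minimum is the count made?

To begin the count, unless something else is named, an energy here is an electronic energy at ωB97M-V/def2-TZVP on geometries from B3LYP-D3(BJ)/def2-SVP in the gas phase, and a barrier is counted from the reactant at its lowest located minimum. On this footing the calculation finds a barrier in electronic energy above the reactant at its lowest located minimum at ωB97M-V/def2-TZVP//B3LYP-D3(BJ)/def2-SVP in the gas phase that comes to 42.5 kcal/mol. The first step away from the bare electronic energy is the zero-point term, and with it the step shows a barrier in electronic energy with zero-point energy above the reactant at its lowest located minimum at ωB97M-V/def2-TZVP//B3LYP-D3(BJ)/def2-SVP in the gas phase that comes to 40.5 kcal/mol. Enthalpy is the next kind, and for it the calculation has a barrier in enthalpy above the reactant at its lowest located minimum at ωB97M-V/def2-TZVP//B3LYP-D3(BJ)/def2-SVP in the gas phase that comes to 40.5 kcal/mol. Free energy comes after that, with a barrier in free energy (harmonic, 1 atm) above the reactant at its lowest located minimum at ωB97M-V/def2-TZVP//B3LYP-D3(BJ)/def2-SVP in the gas phase that comes to 40.8 kcal/mol.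

In the treatment of low modes after Grimme, each vibration's entropy lies between that of a harmonic oscillator and that of a free rotor, the softer the vibration the closer to the rotor, while zero-point energy and enthalpy stay harmonic. Treated in this way, the step shows a barrier in free energy (low modes after Grimme, 1 atm) above the reactant at its lowest located minimum at ωB97M-V/def2-TZVP//B3LYP-D3(BJ)/def2-SVP in the gas phase that comes to 40.7 kcal/mol. The standard state is the last thing to vary among the kinds of energy. The harmonic treatment at the other standard state gives a barrier in free energy (harmonic, 1 M) above the reactant at its lowest located minimum at ωB97M-V/def2-TZVP//B3LYP-D3(BJ)/def2-SVP in the gas phase that comes to 40.8 kcal/mol. With the low modes after Grimme at that same standard state, the step shows a barrier in free energy (low modes after Grimme, 1 M) above the reactant at its lowest located minimum at ωB97M-V/def2-TZVP//B3LYP-D3(BJ)/def2-SVP in the gas phase that comes to 40.7 kcal/mol.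

From where, then, is the climb counted? All of these figures start from the reactant at its lowest located minimum. The minimum at the reactant end of the path is a starting point of its own, and from it the calculation places a barrier in electronic energy above the minimum at the reactant end of the path at ωB97M-V/def2-TZVP//B3LYP-D3(BJ)/def2-SVP in the gas phase that comes to 43.1 kcal/mol.

The step leads to the open chain `C=C/N=C\OC(C)=O`. The path has a reaction energy of -5.0 kcal/mol in electronic energy between the minima at the two ends of the path at ωB97M-V/def2-TZVP//B3LYP-D3(BJ)/def2-SVP in the gas phase. The calculation also has a reaction energy of -11.2 kcal/mol in electronic energy between the minima at the two ends of the path at B3LYP-D3(BJ)/def2-SVP in the gas phase.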